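Bonds to make and break in `CO[C:3]#[CH:1].C1CO[BH:5]O1>>CO/[CH:3]=[CH:1]/[B:5]1OCCO1`: C1-B5 and C3-H5 form, B5-H5 breaks. As drawn, from left to right, this step is a hydroboration of an alkyne by a free monomeric borane, boron and hydrogen adding to one side over four centres. The alkyne is `[CH:1]#[C:3]OC`, methoxyethyne: its terminal carbon C1 carries one hydrogen, and its inner carbon C3 carries the methoxy oxygen. The borane is `[BH:5]1OCCO1`, a five-membered ring of boron, two oxygens and two methylene carbons; B5 is bonded to both ring oxygens and to H5. The C1-C3 triple bond becomes a double bond in `CO/[CH:3]=[CH:1]/[B:5]1OCCO1`. There C1 bears its original hydrogen and the boron, C3 bears the methoxy oxygen and the former H5, and the boron ring and the methoxy group are drawn trans across the new double bond. Geometries from B3LYP-D3(BJ)/def2-SVP; on them electronic energies in the gas phase, barriers from the separated molecules. Between B3LYP/def2-SVP and B3LYP-D3(BJ)/def2-SVP this step's barrier moves by -4.5 kcal/mol: from 28.5 kcal/mol to 24.0 kcal/mol. That move has a median of -6.1 kcal/mol in its class (67 steps computed alike) and runs from -8.1 kcal/mol to -5.0 kcal/mol in eight of ten: this step lies over the upper end of that span. The barrier at B3LYP-D3(BJ)/def2-SVP of a next step computed alike is estimated by its barrier at B3LYP/def2-SVP with the class's median added, give or take 2.0 kcal/mol: of the steps counted, eight of ten or more bear that out. This step's own barriers, 28.5 kcal/mol at B3LYP/def2-SVP and 24.0 kcal/mol at B3LYP-D3(BJ)/def2-SVP, differ by 4.5 kcal/mol; adding the median gives 22.4 kcal/mol and leaves 1.6 kcal/mol: within the allowance; the allowance is the greater distance from the median to an end of the span, so a step past the end nearer the median may still lie within it. This step is not among the 67 steps counted.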